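`Brc1c(C(c2ccc(OCC(=O)N(C[CH:1]=[CH2:7])c3[c:9]c(ccc3Cl)C#N)cc2)=O)cc(Cl)cc1`

The bonds to look at are C7-C9 and C7-C1, in this step as drawn: `Brc1c(C(c2ccc(OCC(=O)N(C[CH:1]=[CH2:7])c3[c:9]c(ccc3Cl)C#N)cc2)=O)cc(Cl)cc1>>c1c(c(cc(c1)Cl)C(c1ccc(OCC(=O)N2c3c(ccc([c:9]3[CH2:7][CH:1]C2)C#N)Cl)cc1)=O)Br`. C7-C9 forms between C9, the radical carbon of the aryl ring, and C7, the terminal methylene carbon of the allyl group. C7-C1 becomes a single bond, and in the product C1 carries the unpaired electron. No bond is drawn as breaking. As drawn, the step is an attack of an aryl radical on an allyl group that closes a six-membered ring.

What sits next to the reacting atoms? C9 has two ring neighbours: the carbon bearing the cyano group and the carbon bearing the nitrogen. That nitrogen holds the amide carbonyl and the allyl group, whose methylene carbon is bonded to C1. The new ring runs through C9, C7, C1, that methylene carbon, the nitrogen and the ring carbon bearing it.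

For the allyl double bond, the computation shows C7-C1 measuring 1.32 Å at the path's start. What distance separates C7 and C9 in the transition structure, and what has become of the double bond there? The structure has C7-C9 of length 2.42 Å in the transition state, beside C7-C1 measuring 1.34 Å at the saddle. The new ring carries C7-C9 at 1.51 Å at the path's end, beside C7-C1 of length 1.49 Å in the path's last minimum.

How high does the barrier lie, and where does the step end? The coordinates and energies were taken from OrbMol v2, a neural network potential. For the energies, values are gas-phase electronic energy, counted from the minimum on the reactant side. The calculation gives a barrier of 1.3 kcal/mol. The ring closure comes with a -43.4 kcal/mol reaction energy, from start to end of the path. The path started from one starting conformer. The potential stands in for ωB97M-V in def2-TZVPD.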